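`C[SiH:3](C)[C:7](c1ccccc1F)=[O:4]`

Si3-O4 is the bond to be made and Si3-C7 the bond to be broken in `C[SiH:3](C)[C:7](c1ccccc1F)=[O:4]>>C[SiH:3](C)[O:4][C:7]c1ccccc1F`. Silicon carries two methyl groups and a hydrogen, and these travel with it from C7 to O4. C7-O4 drops to a single bond. C7 keeps the ortho-fluorophenyl ring and ends up bonded to O4 and that ring alone. As drawn, from left to right, this step is a 1,2-shift of silicon from carbon to oxygen in an acylsilane. One molecule goes in and one molecule comes out.

How high is the barrier of this step? Which number does that word stand for, once the kind of energy changes? And from which minimum does the count begin?

For the discussion that follows, energies are given in electronic energy at ωB97M-V/def2-TZVP//B3LYP-D3(BJ)/def2-SVP in the gas phase, unless something else is named, and a barrier is counted from the reactant at its lowest located minimum. On this convention the calculation finds a 29.9 kcal/mol barrier at ωB97M-V/def2-TZVP//B3LYP-D3(BJ)/def2-SVP in the gas phase, in electronic energy, above the reactant at its lowest located minimum. This is the reference figure for the step, the one against which each further kind of energy can be read.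

The first correction to the bare electronic energy concerns vibration. Zero-point energy is the vibrational energy that a molecule retains even in its lowest vibrational state. With this term included, the step shows a 28.9 kcal/mol barrier at ωB97M-V/def2-TZVP//B3LYP-D3(BJ)/def2-SVP in the gas phase, in electronic energy with zero-point energy, above the reactant at its lowest located minimum. At B3LYP-D3(BJ)/def2-SVP in the gas phase, electronic energy with zero-point energy in place of electronic energy moves the barrier, counted from the reactant at its lowest located minimum, by 1.0 kcal/mol, which counts as about the same.

Enthalpy comes next, and here the calculation has a 28.6 kcal/mol barrier at ωB97M-V/def2-TZVP//B3LYP-D3(BJ)/def2-SVP in the gas phase, in enthalpy, above the reactant at its lowest located minimum. At B3LYP-D3(BJ)/def2-SVP in the gas phase, enthalpy in place of electronic energy lowers the barrier, counted from the reactant at its lowest located minimum, by 1.3 kcal/mol.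

Free energy is the next term in the sequence, and the step shows a 29.2 kcal/mol barrier at ωB97M-V/def2-TZVP//B3LYP-D3(BJ)/def2-SVP in the gas phase, in free energy (harmonic, 1 atm), above the reactant at its lowest located minimum. At B3LYP-D3(BJ)/def2-SVP in the gas phase, free energy (harmonic, 1 atm) in place of electronic energy moves the barrier, counted from the reactant at its lowest located minimum, by 0.7 kcal/mol, which counts as about the same. Two choices remain within free energy, the treatment of low modes and the standard state. Taking the low modes first, the calculation arrives at a 29.2 kcal/mol barrier at ωB97M-V/def2-TZVP//B3LYP-D3(BJ)/def2-SVP in the gas phase, in free energy (low modes after Grimme, 1 atm), above the reactant at its lowest located minimum. Changing the standard state gives a 29.2 kcal/mol barrier at ωB97M-V/def2-TZVP//B3LYP-D3(BJ)/def2-SVP in the gas phase, in free energy (harmonic, 1 M), above the reactant at its lowest located minimum. Both changes at once give a 29.2 kcal/mol barrier at ωB97M-V/def2-TZVP//B3LYP-D3(BJ)/def2-SVP in the gas phase, in free energy (low modes after Grimme, 1 M), above the reactant at its lowest located minimum.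

Now the starting point of the count. The path itself offers a second zero, and from it the step has a 29.9 kcal/mol barrier at ωB97M-V/def2-TZVP//B3LYP-D3(BJ)/def2-SVP in the gas phase, in electronic energy, above the minimum at the reactant end of the path.

Where does the step lead? The path ends with a reaction energy of 32.4 kcal/mol at B3LYP-D3(BJ)/def2-SVP in the gas phase, in electronic energy, between the minima at the two ends of the path. The step has a reaction energy of 25.5 kcal/mol at ωB97M-V/def2-TZVP//B3LYP-D3(BJ)/def2-SVP in the gas phase, in electronic energy, between the minima at the two ends of the path.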